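Student: Which bonds have to be made and broken to get from the left side to the right side of `C=C[C:2]([CH:5]=[CH2:1])=[O:8].C[C:6]1=[CH:9]C1>>C=C[C:2]1=[CH:5][CH2:1][C@@H:9]2C[C@:6]2(C)[O:8]1`?

Tutor: Two bonds have to be made, C1-C9 and O8-C6, and what gives way is double-bond character: C1-C5 drops to a single bond, C2-O8 drops to a single bond, C9-C6 drops to a single bond, and C5-C2 rises to a double bond. As drawn, from left to right, this step is a hetero-Diels-Alder reaction of a heterodiene with an alkene. Two molecules stand on the left. The first, `C=C[C:2](=[O:8])[CH:5]=[CH2:1]`, is divinyl ketone, with C2 and O8 as its carbonyl group. The heterodiene is the chain C1, C5, C2, O8, with a methylene end at C1 and the oxygen at the other end, and the second vinyl group of the ketone is a substituent on C2. The other molecule, `C[C:6]1=[CH:9]C1`, is a cyclopropene, whose double bond lies in a three-membered ring closed by a methylene group. Of its two alkene carbons, C9 bears a hydrogen and C6 a methyl group, so the oxygen ends up on the carbon with the methyl group. One molecule stands on the right, `C=C[C:2]1=[CH:5][CH2:1][C@@H:9]2C[C@:6]2(C)[O:8]1`. Its new six-membered ring holds C1, C5, C2, O8, C6 and C9 and shares one edge with the three-membered ring. O8 is now a ring ether oxygen, and the drawing gives C9 and C6 a defined configuration.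

A single level serves throughout, B3LYP-D3(BJ)/def2-SVP in the gas phase, for geometries and harmonic frequencies too; both reaction energies are taken between the separate, relaxed molecules of the two sides, the reactant side's energy being taken off the product side's; in this class two molecules become one; free energies are for ideal gases at 298.15 K, each species at 1 atm. The correction of this step is +19.2 kcal/mol: its reaction energy is -57.2 kcal/mol in electronic energy and -38.0 kcal/mol in free energy. By itself the entropy term is +15.4 kcal/mol: of two molecules' translation and rotation only one molecule's is left in the product; beside the entropy term stands +3.8 kcal/mol of zero-point energy and thermal enthalpy. Whatever the class, over 22,021 computed steps in which two molecules become one, the largest with 28 non-hydrogen atoms, +18.1 kcal/mol is the median correction, and from +16.1 kcal/mol to +19.7 kcal/mol lie four in five; without a class to go by, the estimate is the electronic reaction energy plus 18.1 kcal/mol, give or take 2.0 kcal/mol. That count is mostly of cycloadditions, though, and a whole class of any kind can lie outside its margin, often at about 15 kcal/mol. The 174 steps counted for this class have their median correction at +19.1 kcal/mol, and four in five of the corrections lie between +18.3 kcal/mol and +19.8 kcal/mol; this step lies inside that range. With the class known, add 19.1 kcal/mol to a further step's electronic reaction energy to get the one in free energy, with a margin of 0.8 kcal/mol, that range's farthest reach from its median; what the margin covers is the correction's spread, not the error of a reaction energy. For this step the count of molecules alone leads to -39.1 kcal/mol, the calculation to -38.0 kcal/mol: a gap of 1.1 kcal/mol, inside the count's margin of 2.0 kcal/mol. By the class's median, -57.2 kcal/mol plus 19.1 kcal/mol, the estimate for this step is -38.1 kcal/mol: a gap of 0.1 kcal/mol to the computed -38.0 kcal/mol, inside the class's margin of 0.8 kcal/mol; here the class's rule comes nearer.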